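Question: for the addition of the aryl azide `[N-]=[N+]=Nc1ccc(C(F)(F)F)cc1` to the alkene `C=CC#N`, how does the computed barrier differ from one level of theory to the next?

Answer. Begin with the drawn structures, `FC(F)(F)c1ccc([N:2]=[N+:1]=[N-:4])cc1.N#C[CH:9]=[CH2:3]>>N#C[C@@H:9]1[N:2](c2ccc(C(F)(F)F)cc2)[N:1]=[N:4][CH2:3]1`. In the azide, N2 carries the benzene ring, which bears a trifluoromethyl group opposite to the nitrogen. N1 is the central nitrogen with the positive formal charge, and N4 is the terminal nitrogen with the negative one. In the alkene, C9 carries the cyano group and C3 is the unsubstituted methylene end. The product `N#C[C@H:9]1[CH2:3][N:4]=[N:1][N:2]1c1ccc(C(F)(F)F)cc1` contains a ring of five atoms in which N2 is joined to C9 and N4 to C3. Two bonds form: N2-C9 is a new bond and N4-C3 is a new bond. C9-C3 and N1-N2 each drop to a single bond. At the saddle point the reacting atoms form a ring of five atoms.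

What stays open is the height of the barrier, and how the number depends on the level at which the energy is evaluated. The saddle point and the minima on both sides were optimised at one level, and every other level is a single point on those geometries. As a convention, the level is B3LYP-D3(BJ)/def2-SVP in the gas phase and the energies are given in electronic energy, unless something else is named; a barrier is counted from the separated molecules.

The shifts come before the barriers, one level after another. To start, set against B3LYP-D3(BJ)/def2-SVP, M06-2X/def2-TZVP//B3LYP-D3(BJ)/def2-SVP raises the barrier, counted from the separated molecules, by 8.2 kcal/mol, both in electronic energy in the gas phase. Next, set against B3LYP-D3(BJ)/def2-SVP, PBE0-D3(BJ)/def2-TZVP//B3LYP-D3(BJ)/def2-SVP raises the barrier, counted from the separated molecules, by 2.1 kcal/mol, both in electronic energy in the gas phase. With the third of these levels, set against B3LYP-D3(BJ)/def2-SVP, ωB97M-V/def2-TZVP//B3LYP-D3(BJ)/def2-SVP raises the barrier, counted from the separated molecules, by 6.1 kcal/mol, both in electronic energy in the gas phase. Finally, set against B3LYP-D3(BJ)/def2-SVP, ωB97X-D/def2-SVP//B3LYP-D3(BJ)/def2-SVP raises the barrier, counted from the separated molecules, by 4.3 kcal/mol, both in electronic energy in the gas phase.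

Now the barriers themselves: the barrier in electronic energy above the separated molecules in the gas phase, always with the saddle point and the minima on both sides as optimised at B3LYP-D3(BJ)/def2-SVP, comes to 13.3 kcal/mol at B3LYP-D3(BJ)/def2-SVP, 21.6 kcal/mol at M06-2X/def2-TZVP, 15.4 kcal/mol at PBE0-D3(BJ)/def2-TZVP, 19.4 kcal/mol at ωB97M-V/def2-TZVP and 17.6 kcal/mol at ωB97X-D/def2-SVP.

How does the energy of the product compare with that of the two separate reactants? At the geometry's own level the calculation finds a reaction energy in electronic energy between the separate, relaxed molecules of the two sides at B3LYP-D3(BJ)/def2-SVP in the gas phase that comes to -22.3 kcal/mol. The single points then yield a reaction energy in electronic energy between the separate, relaxed molecules of the two sides at M06-2X/def2-TZVP//B3LYP-D3(BJ)/def2-SVP in the gas phase that comes to -22.5 kcal/mol. The next entry is a reaction energy in electronic energy between the separate, relaxed molecules of the two sides at PBE0-D3(BJ)/def2-TZVP//B3LYP-D3(BJ)/def2-SVP in the gas phase that comes to -25.7 kcal/mol. After it stands a reaction energy in electronic energy between the separate, relaxed molecules of the two sides at ωB97M-V/def2-TZVP//B3LYP-D3(BJ)/def2-SVP in the gas phase that comes to -25.5 kcal/mol. The series closes with a reaction energy in electronic energy between the separate, relaxed molecules of the two sides at ωB97X-D/def2-SVP//B3LYP-D3(BJ)/def2-SVP in the gas phase that comes to -29.1 kcal/mol.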